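`[CuH:1]<-1(<-[CH2:5]=[CH:4]1CNC(=S)N/N=C1/c2cc(ccc2N(C)C1=O)OC(F)(F)F)<-[C:2]1N(C=CN1c1c(cccc1C)C)c1c(C)cccc1C`

Next to the copper sit three groups: a hydride, H1; a carbene carbon, C2; and the terminal alkene C4-C5, which belongs to the side chain of the substrate. Here is the step, to read straight from the page: `[CuH:1]<-1(<-[CH2:5]=[CH:4]1CNC(=S)N/N=C1/c2cc(ccc2N(C)C1=O)OC(F)(F)F)<-[C:2]1N(C=CN1c1c(cccc1C)C)c1c(C)cccc1C>>[Cu:1]([C@@H:4]([CH3:5])CNC(N/N=C1\C(=O)N(C)c2c1cc(OC(F)(F)F)cc2)=S)<-[C:2]1N(c2c(C)cccc2C)C=CN1c1c(cccc1C)C`. An arrow in the drawing marks a ligand atom that lends electrons to the metal, and arrows from neighbouring carbons stand for one side-on hold. In the starting complex Cu1 carries a dixylyl imidazolylidene carbene. The carbene stays on copper through C2 from start to end. Now the substrate. C4 bears a methylene that leads to a thiosemicarbazone, and that group ends in a fused bicyclic lactam, with a methyl on the lactam nitrogen and a trifluoromethoxy group on the benzene ring. Sulfur and the nitrogens stay off the metal in both drawings. All the action sits at the alkene end of the chain. The drawing shows an insertion of an alkene into a copper-hydrogen bond that leaves copper on the inner carbon. By the drawing, C5-H1 forms while Cu1-H1 and Cu1-C5 break. At the end, C5 has become a methyl group, and C4 is a stereocentre carrying the rest of the chain. OrbMol v2 (a neural network potential) supplied energies and geometries; OrbMol v2 was fitted to ωB97M-V/def2-TZVPD, and a small network trained at that level on like steps corrected energies and geometries alike. The drawing leaves three questions open. Which way does the hydrogen add across the alkene? The drawing fixed the direction of addition, the calculation did not choose it, and the direction that puts Cu1 on C5 is not covered here. Would the hydride go for another group, such as the thiocarbonyl, before the alkene? Whether the hydride would take another group of the molecule first was not examined. Which spin state do we take? All three points were calculated with paired spins, as a singlet. Now the shape along the step. For the moving hydrogen, Cu1-H1 runs from 1.57 Å in the reactant form to 1.61 Å in the transition state, and C5-H1 comes to 1.59 Å in the transition state. For the carbon that receives it, Cu1-C5 is 2.01 Å both in the reactant form and at the transition state. Within the alkene unit, C4-C5 runs from 1.38 Å in the reactant form to 1.45 Å in the transition state. Cu1-C2 reads 1.91 Å at the saddle point. No bond lengths are given for the end, as too few were checked. Then the energies. Barriers are counted from the first minimum, as gas-phase electronic energy. The step passes through a saddle point 12.5 kcal/mol above the start. One initial conformer stands behind the barrier. The end lies 21.5 kcal/mol below the start, and the product form meets a barrier of 34.0 kcal/mol for the way back. Zero-point energy is missing from the electronic energies, and a hydrogen moves in this step. Just this one step of the cycle was computed.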